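What happens when this alcohol meets this ketone, and what do the atoms do on the way?

Start with the drawing: `FC(F)[CH2:9][OH:3].N#Cc1cccc([C:8](C(F)(F)F)=[O:6])c1>>FC(F)[CH:9]=[O:3].N#Cc1cccc([C@@H:8](C(F)(F)F)[OH:6])c1`. On the left, C9 carries O3, H9, a second hydrogen and a difluoromethyl group, and O3 carries H3. C8 is double-bonded to O6 and also carries a trifluoromethyl group and a ring with a cyano group. Now compare the two sides. H9 passes from C9 to C8, and H3 passes from O3 to O6. So H9-C8 and H3-O6 form, while H9-C9 and O3-H3 break. C9-O3 rises to a double bond and C8-O6 drops to a single bond.

The step drawn here, read from left to right, is an uncatalysed transfer of two hydrogens from an alcohol to a carbonyl group.

From the structures alone, one would expect both hydrogens to move in a cyclic arrangement through a single transition state. The forecaster thought that the trifluoromethyl group and the cyano-substituted ring would make C8 an excellent acceptor for H9. It reasoned that the two fluorines would make C9 reluctant to release H9. The forecaster concluded that these effects would largely cancel, so the transition state should sit in a central position. It reasoned that no metal or base would be there to organise the transfer, and it expected a costly climb between the neutral partners. The forecaster expected H3-O6 to change earlier than O3-H3, since H3 should start close to O6. It expected one continuous stage along the path.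

Now let us walk along the path from the reactant end. Here the level is B3LYP-D3(BJ)/def2-SVP in the gas phase, energies are told in electronic energy and a barrier is measured from the complex of the two partners, save where something else is named. The bond orders are of Wiberg's kind, in the IAO basis.

Keep your eye on H9 and H3: once 6% of the stretch of the path in which the bonds change lies behind, the electronic energy at B3LYP-D3(BJ)/def2-SVP in the gas phase has come to 12.5 kcal/mol above the complex of the two partners; H9-C8 measures 1.90 Å (bond order 0.05), H3-O6 measures 1.63 Å (0.11), H9-C9 measures 1.10 Å (0.88), O3-H3 measures 0.98 Å (0.76).

Where does the transition state lie? 48% of the stretch of the path in which the bonds change lies before the transition state. The blind forecast that the transition state would be central holds: the four forming and breaking bonds have made 52% of their change in bond order at the transition state, on average: by that measure (under 40% early, over 60% late) it is central; where it lies on the way, in per cent of the stretch, is another measure.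

And how high is it? The climb comes out as a barrier of 38.7 kcal/mol above the complex of the two partners, in electronic energy at ωB97M-V/def2-TZVP//B3LYP-D3(BJ)/def2-SVP in the gas phase. The path's own profile has a barrier of 32.1 kcal/mol above the complex of the two partners, in electronic energy at B3LYP-D3(BJ)/def2-SVP in the gas phase. The blind forecast of 35.0 kcal/mol for the barrier in electronic energy above the complex of the two partners at B3LYP-D3(BJ)/def2-SVP in the gas phase was 2.9 kcal/mol too high.

Do the bonds change together or one after the other? Along the path H3-O6 and H9-C8 change together. For the proton's two bonds, H3-O6 has made half of its change by 47% of the stretch of the path in which the bonds change, and O3-H3 has made half of its change by 47% of that stretch. The blind forecast that H3-O6 would change before O3-H3 along the path stays open: the calculation does not settle it. As for the shape of the path, the forecast that the path would run in one stage holds: the path has a single stage.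

Beyond the transition state, look once more at H9 and H3: once 97% of the stretch of the path in which the bonds change lies behind, the electronic energy at B3LYP-D3(BJ)/def2-SVP in the gas phase has come to 17.2 kcal/mol above the complex of the two partners; H9-C8 measures 1.11 Å (bond order 0.84), H3-O6 measures 0.98 Å (0.78), H9-C9 measures 1.80 Å (0.07), O3-H3 measures 1.77 Å (0.08).

The path goes on beyond the point at 97% of that stretch: the energy there is still 9.3 kcal/mol above the minimum at the product end of the path. The calculation gives a reaction energy of 7.9 kcal/mol between the minima at the two ends of the path, in electronic energy at B3LYP-D3(BJ)/def2-SVP in the gas phase.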